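`CC[C@:5]1(C(F)(F)F)[CH2:1][C:4](=O)[O:9]1>>CC[C:5](C(F)(F)F)=[CH2:1].O=[C:4]=[O:9]`

`CC[C@@:5]1(C2CCCC2)[CH2:1][C:4](=O)[O:9]1>>CC[C:5](C1CCCC1)=[CH2:1].O=[C:4]=[O:9]`

The two reactions shown share their class: either one, taken from left to right as drawn, is a loss of carbon dioxide from a beta-lactone ([2+2] cycloreversion to an alkene).

Common to the trifluoromethyl member and the cyclopentyl member is the left-hand side's four-membered ring, a beta-lactone with one ring oxygen and one ring carbonyl group. In that ring, C1 is a methylene carbon bonded to C4 and C5, C4 is the carbonyl carbon, O9 is the ring oxygen between C4 and C5, and C5 carries an ethyl group and the group that varies. The right-hand side of each reaction holds two separate molecules, an alkene and carbon dioxide. C1-C4 breaks, and C5-O9 breaks. C1-C5 rises to a double bond, the double bond of the alkene, with C1 as its methylene end. O9-C4 rises to a double bond, and C4 stands at the centre of carbon dioxide. The one group changed is the group on C5: a trifluoromethyl group in the trifluoromethyl member, a cyclopentyl group in the cyclopentyl member. On the left-hand side it stands directly on the ring carbon C5, an atom of both C5-O9 and C1-C5. On the right-hand side it stands on C5 again, as a substituent on the alkene's double bond, and the carbon dioxide holds no part of it.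

What is compared throughout is the electronic reaction energy at B3LYP-D3(BJ)/def2-SVP; the structures of reactants and products were optimised once, in the gas phase, and both media use them; both reaction energies are defined alike: the difference between the separate, relaxed molecules of the two sides, with the left-hand side subtracted; lower means further towards the negative; at 1.0 kcal/mol or less apart, two reaction energies are too close to call.

Taken in the gas phase, the reaction energy is -8.7 kcal/mol in the trifluoromethyl member's case and -4.5 kcal/mol in the cyclopentyl member's, so that the trifluoromethyl member lies 4.2 kcal/mol lower.

The trifluoromethyl member has a reaction energy of -7.4 kcal/mol in a conductor-like polarizable continuum model of toluene, the cyclopentyl member one of -2.7 kcal/mol: a difference of 4.7 kcal/mol, and the trifluoromethyl member lies lower.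

The difference, the cyclopentyl member's reaction energy less the trifluoromethyl member's, is itself a reaction energy: that of a formal exchange, the cyclopentyl member's reaction run forwards and the trifluoromethyl member's run backwards.

From the gas phase to the conductor-like model of toluene, +1.3 kcal/mol is the shift of the trifluoromethyl member's reaction energy and +1.8 kcal/mol that of the cyclopentyl member's: the difference goes from +4.2 kcal/mol to +4.7 kcal/mol, a change of 0.5 kcal/mol.

Within the class (196 counted pairs from 106 reactions), a pair's difference changes by a median of 0.3 kcal/mol, against 1.4 kcal/mol for a reaction energy alone, both as sizes; in eight pairs out of ten the change is 0.5 kcal/mol or less; 140 pairs can be ranked in the gas phase, and in the conductor-like model of toluene the ranking is unchanged in 133, reversed in none and lost, as too close, in 7; that count includes this pair.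

Given a further pair from this class, the difference in the conductor-like model of toluene can be put equal to the one in the gas phase, a rule that is off by 0.5 kcal/mol or less eight times out of ten; in 133 of the 140 ranked pairs the lower member stays the same; single reaction energies are shifted at least twice as much, 1.4 kcal/mol against 0.3 kcal/mol in the median; agreement between the two settings is counted; the accuracy of the continuum model is a separate matter.

This pair's own difference changes by 0.5 kcal/mol between the two settings, within the rule's 0.5 kcal/mol; in the gas phase as in the conductor-like model of toluene, the lower reaction energy belongs to the trifluoromethyl member.

How often such an estimate holds was counted on some computed cases of the class; for further cases it may hold less often.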